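`Fc1ccc([N:4]=[N+:9]=[N-:2])cc1.CS(=O)(=O)/[CH:3]=[CH:8]/C`

Five atoms make up the ring in which the bonds change: N4, N9 and N2 of the azide `Fc1ccc([N:4]=[N+:9]=[N-:2])cc1`, and C3 and C8 of the alkene `CS(=O)(=O)/[CH:3]=[CH:8]/C`. N4 carries the fluorophenyl ring and N2 is the terminal nitrogen. C3 carries the methylsulfonyl group and C8 carries the methyl group. The two carbons can meet the two end nitrogens in two ways. Which atoms pair up on each path?

The methylsulfonyl-bearing carbon at substituted nitrogen path is drawn as `Fc1ccc([N:4]=[N+:9]=[N-:2])cc1.CS(=O)(=O)/[CH:3]=[CH:8]/C>>CS(=O)(=O)[C@H:3]1[N:4](c2ccc(F)cc2)[N:9]=[N:2][C@@H:8]1C`. Here N4-C3 and N2-C8 form. Its product, `C[C@H]1N=NN(c2ccc(F)cc2)[C@@H]1S(C)(=O)=O`, has the methylsulfonyl group on the ring carbon bonded to the nitrogen that carries the fluorophenyl ring.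

The methylsulfonyl-bearing carbon at terminal nitrogen path is drawn as `Fc1ccc([N:4]=[N+:9]=[N-:2])cc1.CS(=O)(=O)/[CH:3]=[CH:8]/C>>CS(=O)(=O)[C@@H:3]1[N:2]=[N:9][N:4](c2ccc(F)cc2)[C@H:8]1C`. Here N4-C8 and N2-C3 form. Its product, `C[C@H:8]1[C@H:3](S(C)(=O)=O)[N:2]=[N:9][N:4]1c1ccc(F)cc1`, has the methyl group on the ring carbon bonded to the nitrogen that carries the fluorophenyl ring, and the methylsulfonyl group on the ring carbon bonded to N2.

On both paths C3-C8 drops to a single bond and N4-N9 drops to a single bond. Each product is a ring of three nitrogens and two carbons. The two paths differ only in which carbon goes to which nitrogen. That leaves three questions open. How far have the new bonds come at each transition state? How high is each barrier? Do the two transition states differ in their charges?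

Take the transition states now. Bond orders are Wiberg bond orders in the IAO basis and charges are IAO charges, at B3LYP-D3(BJ)/def2-SVP. How far apart are the reacting atoms on the methylsulfonyl-bearing carbon at substituted nitrogen path? The optimised structure has 2.12 Å for N4-C3 and 2.01 Å for N2-C8 at the transition state of the methylsulfonyl-bearing carbon at substituted nitrogen path.

The same question goes to the rival path. Its optimised structure has 2.10 Å for N4-C8 and 2.18 Å for N2-C3 at the transition state of the methylsulfonyl-bearing carbon at terminal nitrogen path. Are its two new bonds equally far along? In the calculation, at the transition state of the methylsulfonyl-bearing carbon at terminal nitrogen path, N4-C8 and N2-C3 are about equally far along.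

Where do these structures stand between the two sides of the reaction? The transition state is early in both paths.

Both paths start from the same two molecules, and their barriers can be set side by side. How high are they? Unless something else is named, barriers are counted from the separated molecules and given in electronic energy, in the gas phase, at ωB97M-V/def2-TZVP//B3LYP-D3(BJ)/def2-SVP. Set against each other, going from the methylsulfonyl-bearing carbon at substituted nitrogen path to the methylsulfonyl-bearing carbon at terminal nitrogen path lowers the barrier in electronic energy above the separated molecules at ωB97M-V/def2-TZVP//B3LYP-D3(BJ)/def2-SVP in the gas phase by 1.4 kcal/mol, from 17.9 kcal/mol to 16.5 kcal/mol. For the fork set out at the start, the methylsulfonyl-bearing carbon at terminal nitrogen path is favoured over the methylsulfonyl-bearing carbon at substituted nitrogen path, of the paths computed.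

Where do the two transition states differ in charge? Start at the nitrogens. The charge on N4 at the transition state of the methylsulfonyl-bearing carbon at substituted nitrogen path, -0.15 e, is more positive than that at the transition state of the methylsulfonyl-bearing carbon at terminal nitrogen path, -0.18 e, and the charge on N2 at the transition state of the methylsulfonyl-bearing carbon at substituted nitrogen path, -0.15 e, and that at the transition state of the methylsulfonyl-bearing carbon at terminal nitrogen path, -0.16 e, are about the same.

Then the carbons. The computed structure shows a charge of -0.36 e on C3 at the transition state of the methylsulfonyl-bearing carbon at substituted nitrogen path, beside a charge of -0.11 e on C8. The rival structure shows a charge of -0.40 e on C3 at the transition state of the methylsulfonyl-bearing carbon at terminal nitrogen path, beside a charge of -0.06 e on C8.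

What of the two products? The reaction energy in electronic energy between the separate, relaxed molecules of the two sides at ωB97M-V/def2-TZVP//B3LYP-D3(BJ)/def2-SVP in the gas phase on the methylsulfonyl-bearing carbon at substituted nitrogen path, -30.3 kcal/mol, and that on the methylsulfonyl-bearing carbon at terminal nitrogen path, -31.0 kcal/mol, are about the same.

A final comparison takes the same two transition states: the barrier in electronic energy above the separated molecules at B3LYP-D3(BJ)/def2-SVP in the gas phase on the methylsulfonyl-bearing carbon at substituted nitrogen path, 9.6 kcal/mol, and that on the methylsulfonyl-bearing carbon at terminal nitrogen path, 9.4 kcal/mol, are about the same.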